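In `F[C:3]1=[CH:2][CH2:10][CH2:9][CH:1]=[CH:11]1.CN1C(=O)[CH:4]=[CH:13]C1=O>>F[c:3]1[cH:2][cH:10][cH:9][cH:1][cH:11]1.CN1C(=O)[CH2:4][CH2:13]C1=O`, the bonds that have to be made are H10-C4 and H9-C13, and those that have to be broken are H10-C10 and C9-H9. The step drawn here, read from left to right, is a transfer of two hydrogens from a dihydroarene to an alkene, drawn as one step.

The molecule that gives up the hydrogens is a six-membered carbon ring with one fluorine, on C3. As drawn, its two double bonds are C3-C2 and C1-C11, joined through the single bond C11-C3, so C2, C3, C11 and C1 make up a conjugated diene with the fluorine on one of its inner carbons. The other two ring atoms, C10 and C9, are neighbouring methylene carbons; C10 is bonded to C2 and C9 to C1. H10 is one of the two hydrogens on C10, and H9 is one of the two on C9.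

The alkene sits in a five-membered ring of one nitrogen and four carbons. The nitrogen bears a methyl group and stands between two carbonyl carbons, one bonded to C4 and the other to C13. C4 and C13 are joined by the double bond, and each bears one hydrogen.

H10 passes from C10 to C4, and H9 passes from C9 to C13. C4-C13 drops to a single bond. In the six-membered ring, C10-C9, C10-C2, C9-C1 and C11-C3, single as drawn, gain double-bond character, while C3-C2 and C1-C11, double as drawn, give up part of theirs. What is new on one side is a fluorobenzene ring, in which C10 and C9 each bear one hydrogen; on the other side, C4 and C13 are methylene carbons in a saturated five-membered ring.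

Barriers from the separated molecules, in electronic energy, in the gas phase, on geometries optimised at B3LYP-D3(BJ)/def2-SVP. This step's barrier reads 25.5 kcal/mol at M06-2X/def2-TZVP and 26.8 kcal/mol at ωB97M-V/def2-TZVP, a move by +1.3 kcal/mol. The class's own record, 32 steps computed alike: a median move of +1.3 kcal/mol, eight of ten from +0.9 kcal/mol to +1.7 kcal/mol: this step lies inside that span. Add the class's median to a barrier at M06-2X/def2-TZVP: in eight of ten or more of these steps the sum lay within 0.4 kcal/mol of the barrier at ωB97M-V/def2-TZVP; on a next step of the class allow for as much. On this step itself 25.5 kcal/mol with the median added gives 26.8 kcal/mol, 0.0 kcal/mol from the 26.8 kcal/mol at ωB97M-V/def2-TZVP: within that allowance; without the median added the miss is 1.3 kcal/mol; this step is one of the 32 steps counted.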